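The chloro member: `C[Si:4](C)(C)[C@@H:1]1[CH:8]=[CH:2][CH:9]=[C:6]1Cl>>C[Si:4](C)(C)[C@:6]1(Cl)[CH:1]=[CH:8][CH:2]=[CH:9]1`

The fluoro member: `C[Si:4](C)(C)[C@@H:1]1[CH:8]=[CH:2][CH:9]=[C:6]1F>>C[Si:4](C)(C)[C@:6]1(F)[CH:1]=[CH:8][CH:2]=[CH:9]1`

Read from left to right, both reactions drawn here are of one class: each is a [1,5]-sigmatropic shift of a silyl group around a cyclopentadiene ring.

The single change between the two structures: the chloro member has chlorine on C6 where the fluoro member has fluorine; every other atom is the same. Each reactant is a five-membered carbon ring. Its saturated carbon is C1, which carries a hydrogen and the trimethylsilyl group, with Si4 as the silicon. C1 is bonded to C6 and C8 in the ring, and the two ring double bonds are C2-C8 and C6-C9.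

For both members, Si4-C6 forms and Si4-C1 breaks. In the same step, C1-C8 rises to a double bond, C9-C2 rises to a double bond, C6-C9 drops to a single bond and C2-C8 drops to a single bond.

Note for later: the halogen sits directly on a reacting atom. C6 is the carbon that gains the bond to silicon, and the halogen stays on it throughout.

Each product is a cyclopentadiene ring with C6 as its saturated carbon, holding the trimethylsilyl group and the halogen on that one atom. C1 keeps its hydrogen and is now a double-bond carbon.

For either member a barrier is the height above the reactant at its lowest located minimum; no lower barrier is named where the two lie within 1.0 kcal/mol; no structure is optimised anew for either level: the geometries are those of B3LYP-D3(BJ)/def2-SVP; every barrier below is an electronic energy in the gas phase.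

The chloro member comes to a barrier of 19.0 kcal/mol at B3LYP-D3(BJ)/def2-SVP, the fluoro member to one of 20.2 kcal/mol: the two lie 1.2 kcal/mol apart, and the chloro member has the lower barrier.

The barriers at B3LYP-D3(BJ)/def2-TZVP are 19.3 kcal/mol for the chloro member and 20.1 kcal/mol for the fluoro member: the two lie 0.8 kcal/mol apart, too close to call.

The change from B3LYP-D3(BJ)/def2-SVP to B3LYP-D3(BJ)/def2-TZVP moves the chloro member's barrier by +0.3 kcal/mol and the fluoro member's by -0.1 kcal/mol; with its sign, as the fluoro member's barrier less the chloro member's, the gap reads +1.2 kcal/mol and then +0.8 kcal/mol: a move of 0.4 kcal/mol.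

Across 132 counted pairs of 107 reactions in this class, the median size of a barrier's move is 0.4 kcal/mol, that of a gap's move 0.3 kcal/mol; 0.6 kcal/mol or less is the move of eight gaps in ten; among the 98 pairs with a called gap at B3LYP-D3(BJ)/def2-SVP the order is the same at B3LYP-D3(BJ)/def2-TZVP for 93, the other way round for none and too close to call for 5; this pair is one of those counted.

Where a further pair of the class comes in, what the gap is at B3LYP-D3(BJ)/def2-SVP serves as the estimate at B3LYP-D3(BJ)/def2-TZVP, and eight of ten stay within 0.6 kcal/mol of that; against a gap's 0.3 kcal/mol, a barrier's own median move is 0.4 kcal/mol: more, but not twice as much; what is counted is what the change of level does to a pair's gap, not the error of either level.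

This pair's gap moves by 0.4 kcal/mol, within the allowance of 0.6 kcal/mol; the chloro member has the lower barrier at B3LYP-D3(BJ)/def2-SVP; at B3LYP-D3(BJ)/def2-TZVP the two are too close to call.

How often such an estimate holds was counted on some computed cases of the class; for further cases it may hold less often.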